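What stands on the ring of the reactant `CC(C)(C)[C:2]1=[C:10](c2ccco2)[C:1](=[O:4])[C:5](=[O:8])[O:3]1`? C2 carries a tert-butyl group, and C10 carries a furan ring, bound through the carbon next to the furan oxygen. C2 and C10 share the one carbon-carbon double bond of the ring. C1 is a ketone carbon with O4 on it, bonded to C10 and to C5. C5 is an ester carbon with O8 on it, and O3 links C5 back to C2. The ring as drawn has five members: four carbons and one oxygen.

Which atoms leave that ring? The reaction as drawn is `CC(C)(C)[C:2]1=[C:10](c2ccco2)[C:1](=[O:4])[C:5](=[O:8])[O:3]1>>CC(C)(C)[C:2]([C:10](c1ccco1)=[C:1]=[O:4])=[O:3].[C-:5]#[O+:8]`. Two bonds break, O3-C5 and C5-C1, and these are the two bonds that tie C5 to the ring. No bond forms between atoms that were unbonded in the reactant. C5 departs with O8 as carbon monoxide, `[C-:5]#[O+:8]`, and C5-O8 rises to a triple bond.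

What remains of the ring atoms? They make up the open chain of `CC(C)(C)[C:2](=[O:3])[C:10](=[C:1]=[O:4])c1ccco1`, where O3 stays on C2. O3-C2 rises to a double bond, so the former ring oxygen is now a ketone oxygen beside the tert-butyl group. C10-C2 drops to a single bond. C1-C10 rises to a double bond, and C1 now has two double bonds, to C10 and to O4, which makes the chain end a ketene. C1-O4 is drawn double on both sides. The furan ring stays on C10, and its bonds are absent from the list of those that change.

How high is the barrier of this step?

Each number in a solvent rests on single points at the gas-phase geometries, in electronic energy at B3LYP-D3(BJ)/def2-SVP, and is set against the gas phase; the barrier is counted from the minimum at the reactant end of the path; up to 0.5 kcal/mol counts as about the same.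

In the calculation the step has a barrier of 34.8 kcal/mol in the gas phase.

In acetonitrile the conductor-like model raises the barrier by 2.2 kcal/mol and SMD raises it by 3.3 kcal/mol.

In toluene the conductor-like model raises the barrier by 1.2 kcal/mol and SMD raises it by 2.1 kcal/mol.

In the conductor-like model the barrier comes out 1.0 kcal/mol higher in acetonitrile than in toluene.

By charge is meant the IAO charge.

The labelled atoms are the ring atoms C1, C2, C5, C10 and O3 with the carbonyl oxygens O4 and O8, and at them O3-C5 and C5-C1 break, O3-C2 and C1-C10 rise to double bonds, C10-C2 drops to a single bond and C5-O8 rises to a triple bond.

Signs aside, the labelled atoms bear about as much charge at the transition state as at the reactant end of the path.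

Of every 100 steps computed alike whose labelled atoms bear about as much charge, signs aside, at the transition state, acetonitrile in the conductor-like model lowers the barrier in 46, leaves it about the same in 36 and raises it in 18: this step is one of the 18 with the higher barrier; in SMD acetonitrile raises this step's barrier.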